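`C[n:5]1[n:1][c:2](-c2ccc(Br)cc2)[o:6][c:8]1=O`

The question is which bonds change in this step, and what its computed barrier says for a further step of its class. A methyl group sits on N5, a para-bromophenyl group on C2 and an exocyclic oxygen on C8 of the reactant `C[n:5]1[n:1][c:2](-c2ccc(Br)cc2)[o:6][c:8]1=O`, and N1 carries no substituent. These four ring atoms and O6 make up its five-membered ring, in the sequence N5, N1, C2, O6, C8. The reaction as drawn is `C[n:5]1[n:1][c:2](-c2ccc(Br)cc2)[o:6][c:8]1=O>>C[N-:5][N+:1]#[C:2]c1ccc(Br)cc1.O=[C:8]=[O:6]`. The step drawn here, read from left to right, is a loss of carbon dioxide from a 1,3,4-oxadiazol-2(3H)-one to a nitrile imine. Two ring bonds break, C2-O6 and N5-C8, and the ring opens into two molecules. C8-O6 rises to a double bond, and C8 with its two oxygens is the product `O=C=O`. C2-N1, drawn as a double bond in the ring, is a triple bond in the other product `C[N-:5][N+:1]#[C:2]c1ccc(Br)cc1`. N1 bears a formal positive charge in that product and N5 a formal negative charge, and the chain there runs from the methyl group through N5, N1 and C2 to the aryl ring. The barriers told here are electronic energies, all at B3LYP-D3(BJ)/def2-SVP; each barrier stands above the reactant at its lowest located minimum; every structure stays as optimised in the gas phase; a solvent model changes the energy alone. This step has a barrier of 55.1 kcal/mol in the gas phase and one of 53.2 kcal/mol in a conductor-like polarizable continuum model of toluene, and the shift is -1.9 kcal/mol. Among the steps counted for the class, 111 in all, this change of medium moves the barrier by -2.1 kcal/mol in the median; -2.8 kcal/mol to -1.4 kcal/mol covers eight of ten steps; this step is one of the counted; it lies within that span. When a further step of the class is taken up, take 2.1 kcal/mol off its barrier in the gas phase to estimate the one in the conductor-like model of toluene, the margin being 0.7 kcal/mol, the span's greatest distance from the median; the margin is on the shift alone, not on how true the continuum model is. On the present step 55.1 kcal/mol less 2.1 kcal/mol comes out at 53.0 kcal/mol; the barrier computed in the conductor-like model of toluene is 53.2 kcal/mol; the gap, 0.2 kcal/mol, lies inside the margin; the barrier in the gas phase, left as it is, lies 1.9 kcal/mol from the value computed in the conductor-like model of toluene.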